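What is going on in this step, atom by atom, on each side of the arrow?

Start with what sits on the reacting atoms in `O=[S:9]1(=O)[CH2:7][CH:2]=[CH:1][C@H:4]1c1ccccn1>>O=[S:9]=O.c1ccc(/[CH:4]=[CH:1]/[CH:2]=[CH2:7])nc1`: S9 carries two oxygens, C7 is a methylene carbon, and C4 carries one hydrogen and a pyridine ring, attached through the ring carbon next to the nitrogen. As drawn, from left to right, this step is a cheletropic loss of sulfur dioxide from a 3-sulfolene to a diene.

Take the left side first. It is one molecule, `O=[S:9]1(=O)[CH2:7][CH:2]=[CH:1][C@H:4]1c1ccccn1`, a five-membered ring with a sulfone group as one of its members. In that ring S9 is bonded to both C7 and C4, and the double bond lies between C2 and C1. C4 is drawn as a stereocentre.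

The right side has two molecules: sulfur dioxide, `O=[S:9]=O`, and the open-chain diene `c1ccc(/[CH:4]=[CH:1]/[CH:2]=[CH2:7])nc1`, whose chain runs from the methylene end C7 through C2 and C1 to C4, where the pyridine ring stands.

Now compare the two sides. C7-S9 breaks and C4-S9 breaks, and no new link between atoms appears on the product side. C7-C2 rises to a double bond, C1-C4 rises to a double bond, and C2-C1 drops to a single bond. Across C1-C4 the diene is drawn trans, with the pyridine ring on C4 opposite C2 on C1.

Both levels are run on one set of geometries, from B3LYP-D3(BJ)/def2-SVP; by reaction energy is meant the difference between the separate, relaxed molecules of the two sides; all energies are electronic energies in the gas phase. At M06-2X/def2-TZVP this step's reaction energy is 11.2 kcal/mol; at ωB97M-V/def2-TZVP it is 12.6 kcal/mol: the reaction energy shifts by +1.4 kcal/mol. Among the 493 steps counted for this class, the median shift is +0.8 kcal/mol and eight of ten fall between +0.4 kcal/mol and +1.5 kcal/mol; among those counted, this step lies inside that span. As to a further step of the class, the class's rule gives that step's reaction energy at ωB97M-V/def2-TZVP as the one at M06-2X/def2-TZVP plus 0.8 kcal/mol; 0.7 kcal/mol is the margin, that span's farthest reach from its median; the margin tells how well the one level can stand in for the other in this class, not how accurate either is. For this step the rule yields 11.2 kcal/mol plus 0.8 kcal/mol, that is 12.0 kcal/mol; at ωB97M-V/def2-TZVP the calculation gives 12.6 kcal/mol; the difference, 0.6 kcal/mol, is inside the margin.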